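Read the structures as drawn. The azide `C[Si](C)(C)[N:4]=[N+:1]=[N-:7]` carries a trimethylsilyl group on N4, N1 sits in the middle, and N7 is the bare terminal nitrogen. The alkyne `Clc1cccc([C:3]#[CH:8])c1` carries a chlorophenyl ring on C3 and a lone hydrogen on C8. Each partner therefore has one end with a group on it and one end without.

The fork is simple: two ends meet two ends, in two possible pairings. On the substituted carbon at terminal nitrogen path, `C[Si](C)(C)[N:4]=[N+:1]=[N-:7].Clc1cccc([C:3]#[CH:8])c1>>C[Si](C)(C)[n:4]1[n:1][n:7][c:3](-c2cccc(Cl)c2)[cH:8]1`, N4-C8 and N7-C3 form. On the substituted carbon at substituted nitrogen path, `C[Si](C)(C)[N:4]=[N+:1]=[N-:7].Clc1cccc([C:3]#[CH:8])c1>>C[Si](C)(C)[n:4]1[n:1][n:7][cH:8][c:3]1-c1cccc(Cl)c1`, N4-C3 and N7-C8 form. Either way two bonds form and a five-membered ring closes. In `C[Si](C)(C)[n:4]1[cH:8][c:3](-c2cccc(Cl)c2)[n:7][n:1]1` the silyl-bearing N4 is bonded to the hydrogen-bearing carbon C8, and the chlorophenyl ring stands on C3 next to N7. In `C[Si](C)(C)[n:4]1[n:1][n:7][cH:8][c:3]1-c1cccc(Cl)c1` N4 is bonded to C3, the carbon with the chlorophenyl ring, and C8 is bonded to N7.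

From the structures alone, a forecaster argued for one pairing. The forecaster reasoned that N4 would carry the larger share of the azide's filled frontier orbital and N7 the larger share of its empty one. It expected C8 to have the larger coefficient in the alkyne's empty orbital and C3 the larger share of the filled one, though the latter is probably mistaken: in an arylacetylene the terminal carbon usually has the larger share of both. On the forecaster's premise, both pairings of orbitals should then point to N4 with C8 and N7 with C3. The forecaster reasoned that the chlorine would make the alkyne poorer and reinforce that preference. It argued that the silyl group would press against the chlorophenyl ring if N4 met C3. With N4 on C8 the ring should stay remote from the silyl group. The forecaster judged that the two transition states would lie close in energy. The forecaster expected that the substituted carbon at terminal nitrogen path would have the lower barrier, and it guessed a figure for the gap.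

Unless something else is named, barriers are counted from the separated molecules and given in electronic energy, in the gas phase, at ωB97M-V/def2-TZVP//B3LYP-D3(BJ)/def2-SVP. On the ordering of the two barriers, the blind forecast that the substituted carbon at terminal nitrogen path would have the lower barrier does not hold: the barrier in electronic energy above the separated molecules at ωB97M-V/def2-TZVP//B3LYP-D3(BJ)/def2-SVP in the gas phase on the substituted carbon at terminal nitrogen path, 22.2 kcal/mol, is higher than that on the substituted carbon at substituted nitrogen path, 20.1 kcal/mol. The blind forecast of 1.5 kcal/mol for the gap by which the substituted carbon at terminal nitrogen path would lie below the other, both barriers taken in electronic energy above the separated molecules at ωB97M-V/def2-TZVP//B3LYP-D3(BJ)/def2-SVP in the gas phase, came out 3.6 kcal/mol too large.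

Now to the saddle points themselves. At each transition state the reacting atoms form a ring of five atoms. By bond order is meant the Wiberg bond order in the IAO basis, at B3LYP-D3(BJ)/def2-SVP.

Take N4 meeting C8 and N7 meeting C3: the optimised structure has 2.11 Å for N4-C8 and 2.23 Å for N7-C3 at the transition state of the substituted carbon at terminal nitrogen path. In terms of bond order, N4-C8 has made 25% of its change in bond order, and N7-C3 has made 22% of its change in bond order. Put as a plain statement on the pair, at the transition state of the substituted carbon at terminal nitrogen path, N4-C8 and N7-C3 are about equally far along.

Then the other pairing, N4 with C3 and N7 with C8. Here the optimised structure has 2.21 Å for N4-C3 and 2.06 Å for N7-C8 at the transition state of the substituted carbon at substituted nitrogen path. Going by bond order, N4-C3 has made 22% of its change in bond order, and N7-C8 has made 27% of its change in bond order.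

Now set the two paths against each other. The barrier in electronic energy above the separated molecules at ωB97M-V/def2-TZVP//B3LYP-D3(BJ)/def2-SVP in the gas phase of the substituted carbon at substituted nitrogen path lies 2.1 kcal/mol below that of the substituted carbon at terminal nitrogen path. Of the two, then, the substituted carbon at substituted nitrogen path is favoured over the substituted carbon at terminal nitrogen path, of the paths computed.

Next, where the saddle points sit along their paths: the transition state is early in both paths.

The products are the next thing to compare. For the two triazole rings, the reaction energy in electronic energy between the separate, relaxed molecules of the two sides at ωB97M-V/def2-TZVP//B3LYP-D3(BJ)/def2-SVP in the gas phase on the substituted carbon at substituted nitrogen path, -66.5 kcal/mol, is higher than that on the substituted carbon at terminal nitrogen path, -68.8 kcal/mol.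

One last look at the same two saddle points, with the method used for the geometries: the barrier in electronic energy above the separated molecules at B3LYP-D3(BJ)/def2-SVP in the gas phase on the substituted carbon at terminal nitrogen path, 16.9 kcal/mol, is higher than that on the substituted carbon at substituted nitrogen path, 13.5 kcal/mol.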